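`CC(=O)[C:5]#[N+:3][O-:9].N#C[C:6]1=[CH:8]CCC1=O`

Let us begin with the bonds, and you can follow them by their labels. C5-C8 forms and O9-C6 forms. Those are the two new bonds, and no bond as drawn breaks. Where do the atoms sit? In `CC(=O)[C:5]#[N+:3][O-:9]` the carbon C5 carries an acetyl group and is triply bonded to N3, which bears a formal positive charge; O9, on N3, bears the negative one. In `N#C[C:6]1=[CH:8]CCC1=O` the atoms C6 and C8 share the double bond of a five-membered ring. C6 carries the cyano group and stands next to the ring's carbonyl carbon. C8 carries a hydrogen.

What else has to change when the two molecules join? C5-N3 drops to a double bond. C8-C6 drops to a single bond. The outcome is `CC(=O)[C:5]1=[N:3][O:9][C@:6]2(C#N)C(=O)CC[C@H:8]12`, where a new ring shares the C6 and C8 edge with the old one. At the saddle point the reacting atoms form a ring of five atoms: C5, N3, O9, C6 and C8.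

Now you need a number, and a number needs a convention. Here it is: barriers are counted from the separated molecules; unless something else is named they are given in electronic energy, in the gas phase, at B3LYP-D3(BJ)/def2-SVP. That is also the level at which the saddle point and the minima on both sides were optimised; every other level is a single point on those geometries.

How high is the climb to the saddle point? The calculation finds a barrier in electronic energy above the separated molecules at B3LYP-D3(BJ)/def2-SVP in the gas phase that comes to 4.5 kcal/mol. And what lies on the product side? There you meet a reaction energy of -34.0 kcal/mol in electronic energy between the separate, relaxed molecules of the two sides at B3LYP-D3(BJ)/def2-SVP in the gas phase.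

What does the number become with the same functional and the other basis set? You now get a barrier in electronic energy above the separated molecules at B3LYP-D3(BJ)/def2-TZVP//B3LYP-D3(BJ)/def2-SVP in the gas phase that comes to 8.0 kcal/mol. As for the shift, set against B3LYP-D3(BJ)/def2-SVP, B3LYP-D3(BJ)/def2-TZVP//B3LYP-D3(BJ)/def2-SVP raises the barrier, counted from the separated molecules, by 3.5 kcal/mol, both in electronic energy in the gas phase. The product side comes with a reaction energy of -29.2 kcal/mol in electronic energy between the separate, relaxed molecules of the two sides at B3LYP-D3(BJ)/def2-TZVP//B3LYP-D3(BJ)/def2-SVP in the gas phase.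

One level remains, with another functional. Its single points yield a barrier in electronic energy above the separated molecules at PBE0-D3(BJ)/def2-TZVP//B3LYP-D3(BJ)/def2-SVP in the gas phase that comes to 7.5 kcal/mol, beside a reaction energy of -36.8 kcal/mol in electronic energy between the separate, relaxed molecules of the two sides at PBE0-D3(BJ)/def2-TZVP//B3LYP-D3(BJ)/def2-SVP in the gas phase. Set against B3LYP-D3(BJ)/def2-SVP, PBE0-D3(BJ)/def2-TZVP//B3LYP-D3(BJ)/def2-SVP raises the barrier, counted from the separated molecules, by 3.0 kcal/mol, both in electronic energy in the gas phase.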